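Two bonds have to break in `CC(=O)O[C:1]1=[CH:3][CH2:4][S:9](=O)(=O)[CH2:5]1>>CC(=O)O[C:1]([CH:3]=[CH2:4])=[CH2:5].O=[S:9]=O`: C4-S9 and C5-S9. These are the two bonds that tie S9 into the ring, one on each side of it. As drawn, from left to right, this step is a cheletropic loss of sulfur dioxide from a 3-sulfolene to a diene.

Now the molecules, atom by atom. The reactant, `CC(=O)O[C:1]1=[CH:3][CH2:4][S:9](=O)(=O)[CH2:5]1`, is a five-membered ring holding one sulfur and four carbons. Going round it: C1, C3, C4, S9, C5, and back to C1. S9 carries two oxo oxygens, and both stay on it in the sulfur dioxide, `O=[S:9]=O`. C4 and C5 are the two methylene carbons flanking S9; each carries two hydrogens and no other substituent. C3 bears one hydrogen and is double-bonded to C1. C1 bears no hydrogen. It carries the acetoxy group through its oxygen, and that group is the one substituent on the ring carbons.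

Note for later: the ring is unsymmetrical around S9. C5 is bonded directly to the substituted carbon C1, whereas C4 has C3 between itself and C1.

The four carbons stay joined as a chain, in the order C5, C1, C3, C4, and the drawn product `[CH2:4]=[CH:3][C:1](=[CH2:5])OC(C)=O` is the diene on that chain. Three bonds of the chain change order as drawn. C1-C5 rises to a double bond. C4-C3 rises to a double bond. C3-C1 drops to a single bond. So the ring has its one carbon-carbon double bond in the C3-C1 position, and the diene has its two double bonds at the ends of the chain, with C3-C1 as the single bond between them. C4 and C5 become the terminal methylene carbons, each still with its two hydrogens. C3 and C1 are the inner carbons of the diene, C3 still with its one hydrogen and C1 still with the acetoxy group.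

Bookkeeping for the step: no hydrogen moves, and no bond forms between atoms that start out unbonded. The bonds of the acetoxy group stay as drawn on both sides. Every species drawn is neutral, with one molecule going in and two coming out.

Counted from the minimum at the reactant end of the path, the energies are electronic, at B3LYP-D3(BJ)/def2-SVP in the gas phase; how far a bond has come is measured by the share made of its change in Wiberg bond order from end to end of the path. The barrier comes to 19.6 kcal/mol, the reaction energy to -0.5 kcal/mol. The saddle point has C4-S9 at 2.42 Å (bond order 0.30) and C5-S9 at 2.20 Å (bond order 0.41). On the mean the two breaking bonds have come 54% of their way at the saddle point; the 408 steps of its class computed alike show a median of 54%, eight of ten between 50% and 58%: this step lies inside that span. Cut in two at their median reaction energy, +1.1 kcal/mol, these steps stand so: the half with the lower reaction energies has its saddle points at a median of 54%, the other half at 55%: within a point of each other: in this class the two halves do not part; this step is of the half with the lower reaction energies. Three classes, computed alike and ordered by their median reaction energies, each with that median and, behind it, the median of how far the bonds have come at its saddle points: an addition of a singlet carbene to an alkyne (a cyclopropene forms), 45 steps: -66.8 kcal/mol, 26%; a 1,3-dipolar cycloaddition of an azimine to an alkene, 45 steps: -26.9 kcal/mol, 39%; this step's class, 408 steps: +1.1 kcal/mol, 54%. A next step of this step's class has 4 points to allow for around the class's median: eight of ten or more of its steps keep within that. A basis as small as def2-SVP describes oxidised sulfur poorly. On the same geometries the more reliable ωB97M-V/def2-TZVP gives this step a barrier of 33.7 kcal/mol. For steps of this kind ωB97M-V/def2-TZVP puts the reaction energy about 13 kcal/mol higher than B3LYP-D3(BJ)/def2-SVP does, which would make it about +12 kcal/mol for this step. In electronic energy the step is therefore uphill, not downhill. At ωB97M-V/def2-TZVP the median reaction energy for this step's class would be about +14 kcal/mol in place of +1.1 kcal/mol.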